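Two new bonds have to be made in `C=C[C:7]([CH:2]=[CH2:8])=[O:9].CN(C)[CH:4]=[CH2:6]>>C=C[C:7]1=[CH:2][CH2:8][CH2:6][C@H:4](N(C)C)[O:9]1`: C8-C6 and O9-C4. C8-C6 forms between C8, the terminal carbon of one vinyl group of `C=C[C:7](=[O:9])[CH:2]=[CH2:8]`, and C6, the methylene end of `[CH2:6]=[CH:4]N(C)C`. O9-C4 forms between the carbonyl oxygen O9 and C4, the carbon that carries the dimethylamino group. In the drawing, C7-O9 drops to a single bond. C8-C2 drops to a single bond as well, and so does C6-C4, while C2-C7 rises to a double bond. The other vinyl group stays on C7 as drawn.

The product `C=C[C:7]1=[CH:2][CH2:8][CH2:6][C@H:4](N(C)C)[O:9]1` holds a ring of six atoms: O9, C7, C2, C8, C6 and C4, in that sequence. Both C8 and C6 are ring methylene carbons there. O9 starts with a double bond to C7 and ends with single bonds to C7 and C4, the two ring carbons on either side of it. C4 keeps the dimethylamino group and C7 keeps the vinyl group.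

As drawn, from left to right, this step is a hetero-Diels-Alder reaction of a heterodiene with an alkene. The calculation follows the exo transition state, where the reacting atoms form a ring of six atoms.

The path can now be followed from the reactant end. Unless something else is named, an energy here is an electronic energy at B3LYP-D3(BJ)/def2-SVP in the gas phase and a barrier is counted from the complex of the two partners. Bond orders are Wiberg bond orders in the IAO basis. The atoms to watch are C8 and C6 in one new bond, O9 and C4 in the other. 26% of the way along the stretch of the path in which the bonds change, the electronic energy at B3LYP-D3(BJ)/def2-SVP in the gas phase lies 10.4 kcal/mol above the complex of the two partners; C8-C6 measures 2.12 Å (bond order 0.38), O9-C4 measures 2.63 Å (0.08).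

Where on this path does the transition state lie? The transition state lies at 31% of the stretch of the path in which the bonds change.

How far have the bond changes come at that point? Judged by how far the bond changes have come at the transition state, 30% on average (under 40% early, over 60% late), the transition state is early; the per cent of the stretch says where it lies on the way, which is another measure.

How high is the barrier there? The calculation gives a 10.9 kcal/mol barrier at B3LYP-D3(BJ)/def2-SVP in the gas phase, in electronic energy, above the complex of the two partners. For the same climb it also gives a 16.1 kcal/mol barrier at ωB97M-V/def2-TZVP//B3LYP-D3(BJ)/def2-SVP in the gas phase, in electronic energy, above the complex of the two partners.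

Do C8-C6 and O9-C4 change together, or one after the other? Along the path O9-C4 lags behind C8-C6. The path runs in one stage.

By what point of the stretch has each of these bonds reached the midpoint of its change? C8-C6 has made half of its change by 31% of the stretch of the path in which the bonds change, and O9-C4 has made half of its change by 73% of that stretch.

C8-C6 and O9-C4 are again the bonds to read at the next point. 75% of the way along the stretch of the path in which the bonds change, the electronic energy at B3LYP-D3(BJ)/def2-SVP in the gas phase lies 3.5 kcal/mol below the complex of the two partners; C8-C6 measures 1.56 Å (bond order 0.96), O9-C4 measures 1.98 Å (0.46). At 75% of that stretch the path is not yet at its end: the energy there lies 20.6 kcal/mol above the minimum at the product end of the path. The step has a reaction energy of -24.1 kcal/mol at B3LYP-D3(BJ)/def2-SVP in the gas phase, in electronic energy, between the minima at the two ends of the path.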